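I have two bonds to deal with in `n1n([c:7]([O-:2])c(c1)C(c1ccc(S(C)(=O)=O)c(c1C)-c1ccc(cc1)OC)=O)C(C)(C)C.[CH3:1][Cl:9]>>c1([c:7](n(C(C)(C)C)nc1)[O:2][CH3:1])C(=O)c1ccc(S(=O)(=O)C)c(-c2ccc(cc2)OC)c1C.[Cl-:9]`: O2-C1 forms and C1-Cl9 breaks. What happens here is a halide displacement at carbon by an aryloxide. I read the drawing. O2 bears the negative charge and is bonded to C7. C1 is the methyl carbon, bonded to Cl9 in the reactants. In the products O2 is bonded to C1, and Cl9 is a chloride ion. The methoxy group, the methylsulfonyl group and the tert-butyl group are drawn the same on both sides, so I leave them alone. One saddle point stands between these two sides.

Now my questions. How high is it? One saddle point can be quoted as several correct numbers, so which kind of energy am I using? And from where am I counting? I fix the convention: the scale is gas-phase electronic energy, from the separated molecules, unless said otherwise. The neural network potential OrbMol v2 gave structures and energies. The calculation places this step at a barrier of 10.9 kcal/mol, in electronic energy, above the separate molecules. The barrier belongs to a single starting conformer.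

I move on to the kind of energy. The treatment of low modes after Grimme gives each vibration an entropy between that of a harmonic oscillator and that of a free rotor, the softer the vibration the closer to the rotor, while zero-point energy and enthalpy stay harmonic. The barrier measured from the separated molecules goes up by 12.4 kcal/mol as free energy (low modes after Grimme, at 298 K and 1 atm) is used instead of electronic energy. I write down a barrier of 23.3 kcal/mol, in free energy, above the separated molecules.

Next I take up the zero. Two partners give me two places to count from. The electronic barrier is 8.3 kcal/mol higher from the complex of the two partners than from the isolated molecules. That entry is a barrier of 19.2 kcal/mol, in electronic energy, above the complex of both partners. I put the free-energy entry beside it, a barrier of 21.0 kcal/mol, in free energy, above the partners' complex. The potential approximates ωB97M-V/def2-TZVPD.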